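`Fc1cccc([C:9]2=[CH:6][CH:5]=[CH:4][C@@H:3]2[SiH3:1])c1>>Fc1cccc([C:9]2([SiH3:1])[CH:6]=[CH:5][CH:4]=[CH:3]2)c1`

`CO[C:9]1=[CH:6][CH:5]=[CH:4][C@@H:3]1[SiH3:1]>>CO[C:9]1([SiH3:1])[CH:6]=[CH:5][CH:4]=[CH:3]1`

The two reactions shown share their class: either one, taken from left to right as drawn, is a [1,5]-sigmatropic shift of a silyl group around a cyclopentadiene ring.

The one change between the two structures is the group on C9: the 3-fluorophenyl member carries the 3-fluorophenyl group there, attached through a ring carbon, and the methoxy member carries the methoxy group, attached through its oxygen. On the left-hand side of each reaction stands a five-membered carbon ring of C3, C4, C5, C6 and C9, with double bonds at C9-C6 and C5-C4. The silyl group, with its silicon Si1, is attached at C3, a saturated ring carbon that also bears one hydrogen. On the right-hand side stands the isomeric ring with Si1 on C9. In both members the new bond is Si1-C9, and Si1-C3 breaks. Within the ring, C3-C4 rises to a double bond and C6-C5 rises to a double bond, while C9-C6 drops to a single bond and C5-C4 drops to a single bond. The varied group stands directly on C9, an atom whose bonds change, on both sides, and C9 is bonded to C3. On the left-hand side C9 is a doubly bonded ring carbon; on the right-hand side it is a saturated ring carbon bearing the varied group and Si1.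

A reaction energy is, for both members, the difference between the reactant and the product, each at its lowest located minimum, left-hand side subtracted from right-hand side; a difference of 1.0 kcal/mol or less is too close to call; above that, the lower reaction energy is the more negative or less positive one; the four reaction energies are electronic energies, computed for the gas phase; reactants and products keep the structures optimised at B3LYP-D3(BJ)/def2-SVP, at whichever level their energy is computed.

The 3-fluorophenyl member has a reaction energy of 8.5 kcal/mol at B3LYP/def2-SVP, the methoxy member one of 15.9 kcal/mol, so that the 3-fluorophenyl member lies 7.4 kcal/mol lower.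

At B3LYP-D3(BJ)/def2-SVP the 3-fluorophenyl member shows a reaction energy of 7.5 kcal/mol, the methoxy member one of 14.8 kcal/mol; the two differ by 7.3 kcal/mol, with the 3-fluorophenyl member the lower.

Run the methoxy member's reaction forwards and the 3-fluorophenyl member's backwards, on paper: the energy of that exchange is the methoxy member's reaction energy less the 3-fluorophenyl member's.

The shifts from B3LYP/def2-SVP to B3LYP-D3(BJ)/def2-SVP are -1.0 kcal/mol (the 3-fluorophenyl member) and -1.1 kcal/mol (the methoxy member); the difference reads +7.4 kcal/mol at B3LYP/def2-SVP and +7.3 kcal/mol at B3LYP-D3(BJ)/def2-SVP and so changes by 0.1 kcal/mol.

In this class, where 132 pairs of 107 reactions are counted, signs aside, the median is 1.1 kcal/mol for a reaction energy's shift and 0.5 kcal/mol for a difference's change, and 0.9 kcal/mol bounds the change in eight pairs out of ten; of 94 pairs with a lower member at B3LYP/def2-SVP, that member is still the lower at B3LYP-D3(BJ)/def2-SVP in 90, the other one in none, and the call is too close in 4; that count includes this pair.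

For a pair of the class that was not counted, estimate the difference at B3LYP-D3(BJ)/def2-SVP by the one at B3LYP/def2-SVP; eight times out of ten the two lie within 0.9 kcal/mol; the lower member stays the lower in 90 of 94 pairs that can be ranked; single reaction energies are shifted at least twice as much, 1.1 kcal/mol against 0.5 kcal/mol in the median; what is measured is the change of level, not the error of either level.

Carried over unchanged, this pair's difference would be off by 0.1 kcal/mol, within the 0.9 kcal/mol allowed; at B3LYP/def2-SVP as at B3LYP-D3(BJ)/def2-SVP, the lower reaction energy belongs to the 3-fluorophenyl member.

How often such an estimate holds was counted on some computed cases of the class; for further cases it may hold less often.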